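I start with what is drawn. The dipole is `[CH:6]#[N+:8][O-:9]`: three atoms in a row, C6 with one hydrogen, N8 in the middle with a formal positive charge, O9 at the end with a formal negative charge. The alkene is `C[C:7](C)=[CH:4]Cl`. C7 carries two methyl groups. C4 carries a chlorine and a hydrogen. The two alkene carbons are unlike, and the two dipole ends are unlike. That gives me a fork.

I name the two ways. On the chloro-bearing carbon at oxygen path, C6-C7 forms and O9-C4 forms, and the product is `C[C:7]1(C)[CH:6]=[N:8][O:9][C@@H:4]1Cl`. On the chloro-bearing carbon at carbon path, C6-C4 forms and O9-C7 forms, and the product is `C[C:7]1(C)[O:9][N:8]=[CH:6][C@H:4]1Cl`. Each product is a ring of five atoms as drawn. On both paths the alkene bond between C4 and C7 drops to a single bond, and the triple bond between C6 and N8 drops to a double bond. The bookkeeping is the same on both sides. Only the pairing of ends differs.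

What would one say from the structures alone? The forecaster reasoned that the oxygen end of the dipole is slim and would sit with ease beside the doubly methylated C7. It thought that pressing the two methyl groups against the dipole carbon should be the awkward arrangement. The forecaster argued that the methyl groups push electron density toward C4 and, mistakenly, that the chlorine lone pairs would add to this, when those lone pairs in fact push π density toward C7. It reasoned that the dipole carbon is the electrophilic end and should seek C4. The forecaster expected that the chloro-bearing carbon at carbon path would have the lower barrier, and it expected a clear gap between the two.

Now I need energies, and I fix the convention once: energies are given in electronic energy at ωB97M-V/def2-TZVP//B3LYP-D3(BJ)/def2-SVP in the gas phase, unless something else is named, and a barrier is counted from the separated molecules. On the question of which barrier stands where: the blind forecast that the chloro-bearing carbon at carbon path would have the lower barrier holds: the barrier in electronic energy above the separated molecules at ωB97M-V/def2-TZVP//B3LYP-D3(BJ)/def2-SVP in the gas phase on the chloro-bearing carbon at carbon path, 16.6 kcal/mol, is lower than that on the chloro-bearing carbon at oxygen path, 19.4 kcal/mol. The blind forecast of 4.0 kcal/mol for the gap by which the chloro-bearing carbon at carbon path would lie below the other, both barriers taken in electronic energy above the separated molecules at ωB97M-V/def2-TZVP//B3LYP-D3(BJ)/def2-SVP in the gas phase, came out 1.2 kcal/mol too large, which counts as a hit.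

I commit to the verdict. In the computed comparison, the barrier in electronic energy above the separated molecules at ωB97M-V/def2-TZVP//B3LYP-D3(BJ)/def2-SVP in the gas phase of the chloro-bearing carbon at carbon path lies 2.8 kcal/mol below that of the chloro-bearing carbon at oxygen path. Among these two, the chloro-bearing carbon at carbon path is favoured over the chloro-bearing carbon at oxygen path, of the paths computed.

Next question: do the products tell the paths apart? For the two rings, the reaction energy in electronic energy between the separate, relaxed molecules of the two sides at ωB97M-V/def2-TZVP//B3LYP-D3(BJ)/def2-SVP in the gas phase on the chloro-bearing carbon at oxygen path, -48.5 kcal/mol, and that on the chloro-bearing carbon at carbon path, -49.4 kcal/mol, are about the same.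

I move to the transition states themselves. In each one the reacting atoms form a ring of five atoms. A note on terms: the bond orders are of Wiberg's kind, in the IAO basis and the charges are IAO charges, at B3LYP-D3(BJ)/def2-SVP. As for position along the way, the transition state is early in both paths. What do the two saddle points share? I find that the two paths are about the same in the mean share of their change in bond order that the two forming bonds have made and the charge on C6, all at the transition state. I leave those quantities there and look at what differs.

How evenly do the changing bonds move? On that measure, the synchronicity at the transition state of the chloro-bearing carbon at oxygen path, 0.76, is smaller than that at the transition state of the chloro-bearing carbon at carbon path, 0.82.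

Then the charges on the atoms that pair up. One saddle point shows O9 with a charge of -0.31 e at the transition state of the chloro-bearing carbon at oxygen path, C4 with a charge of -0.14 e and C7 with a charge of 0.01 e. Its rival shows O9 with a charge of -0.33 e at the transition state of the chloro-bearing carbon at carbon path, C4 with a charge of -0.18 e and C7 with a charge of 0.07 e.

One last check, with the energies taken at the level of the geometries: the barrier in electronic energy above the separated molecules at B3LYP-D3(BJ)/def2-SVP in the gas phase on the chloro-bearing carbon at carbon path, 12.1 kcal/mol, is lower than that on the chloro-bearing carbon at oxygen path, 14.7 kcal/mol.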